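In `C[CH:2](C)[CH:4](C)[CH:9](N)[CH:1]=O>>C/[CH:4]=[CH:9]\N.C[CH:2](C)[CH:1]=O`, C2-C1 has to be made, and C9-C1 and C4-C2 have to be broken: how high is the barrier of this step? A carbon-carbon bond forms, two carbon-carbon bonds break and a carbon-carbon single bond becomes a double bond: this step and the other members of its class, steps that start from one molecule, taken from two public data sets and computed anew, share this pattern of bonds. In the steps of one class the same bonds change and the same ones share an atom; the members have at most 10 non-hydrogen atoms.

The reactant `C[CH:2](C)[CH:4](C)[CH:9](N)[CH:1]=O` is an open-chain amino aldehyde whose labelled atoms run C2, C4, C9, C1 along the chain. C1 is the aldehyde carbon and bears the oxygen and one hydrogen. C9, its neighbour, bears the amino group and one hydrogen. C4 bears a methyl group and one hydrogen, and C2, at the other end of the labelled chain, bears two methyl groups and one hydrogen. The new bond C2-C1 links the two ends of this chain. C9-C1 breaks at one end, C4-C2 breaks at the other, and the remaining link C9-C4 rises to a double bond. At the saddle point the reacting atoms C1, C2, C4 and C9 form a ring of four atoms. One molecule gives two products. In the enamine `C/[CH:4]=[CH:9]\N` the double bond carries the methyl group on C4 and the amino group on C9, and in isobutyraldehyde `C[CH:2](C)[CH:1]=O` the aldehyde carbon C1 stands on C2, beside the two methyl groups.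

In this class one molecule passes through the saddle point; its barriers here are measured from the minimum at the reactant end of the path, at B3LYP-D3(BJ)/def2-SVP, on that level's own geometries and harmonic frequencies, the gas ideal at 1 atm, 298.15 K. Zero-point energy, thermal enthalpy and entropy all change on the way up; the first two changes, and minus the temperature times the third, make the electronic barrier a free energy of activation. In electronic energy the barrier is 90.6 kcal/mol, in free energy 87.2 kcal/mol: this step's correction comes to -3.4 kcal/mol. By itself the entropy term is -0.2 kcal/mol: on one molecule's way to the saddle point, translation and nearly all rotation stay as they were. Among 406 steps of this class the correction runs from -3.5 kcal/mol to -1.0 kcal/mol in four cases of five, with -2.1 kcal/mol as its median; the step told here lies inside that range. Taking 2.1 kcal/mol off the electronic barrier of each of these steps gave the one in free energy to within 1.4 kcal/mol in at least four cases in five: the margin to keep. Here: 88.5 kcal/mol with the median correction, 87.2 kcal/mol by the calculation: 1.3 kcal/mol apart, inside the margin.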